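On seeing `[H]/N=C1\[CH2:1][N:7]1/[CH:6]=[N:2]/C` turn into `[H]/N=C1\[CH2:1][N:2](C)[CH:6]=[N:7]1`, the forecaster thought of a ring expansion. As drawn, the reactant is a three-membered ring in which the methylene carbon C1 is bonded to the ring nitrogen N7. N7 carries an arm that runs through C6 to the methylated nitrogen N2. In the product the same atoms sit in a five-membered ring. C1-N7 breaks and C1-N2 forms, while the double bond of the arm moves from one side of C6 to the other.

What would pay for the shift of C1? The forecaster reasoned that the lone pair on N2 could push toward C1. It reasoned that the arm would answer by building a double bond between C6 and N7 as the old bond to C1 gives way. The forecaster pictured an internal displacement at a saturated carbon, with C1 shared between the departing and the incoming nitrogen.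

How high would the barrier be? The forecaster argued that the small cycle of reacting atoms would force a bent approach at C1, which should raise the cost. It thought that the opening of the small ring and the ready donation of the lone pair would bring the cost down again. From these two considerations it guessed its barrier.

How would the saddle point look? The forecaster assumed that the two partial bonds at C1 would change roughly evenly, since both run to nitrogen. The forecaster expected the breaking bond to be stretched and the forming bond to be a little longer than it. It judged that the need to reorganise several bonds would keep the saddle point central.

Now to the optimised saddle point. The reacting atoms C1, N2, C6 and N7 form a ring of four atoms there, and the structure carries a single imaginary frequency of 422i cm-1. The breaking bond starts from a C1-N7 distance of 1.48 Å at the reactant end of the path. The saddle point shows a C1-N7 distance of 2.12 Å at the transition state. On this distance, the forecast of 2.00 Å for C1-N7 came out 0.12 Å too short, which counts as a hit.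

The next question is how close N2 has come to C1. In the calculation there is a C1-N2 distance of 2.48 Å, against a C1-N2 distance of 1.45 Å at the product end of the path. The blind forecast of 2.10 Å for C1-N2 at the transition state came out 0.38 Å too short.

How far have the two bonds come in electronic terms? A convention is needed for that: by bond order is meant the Wiberg bond order in the IAO basis, by charge the IAO charge, at B3LYP-D3(BJ)/def2-SVP. The analysis finds C1-N7 with a bond order of 0.51 at the transition state and C1-N2 with a bond order of 0.24. In terms of progress, C1-N7 has made 46% of its change in bond order, and C1-N2 has made 23% of its change in bond order. The bonds at C1 have thus changed less evenly than the forecaster assumed, with the breaking bond ahead. The arm of the amidine unit has C6-N7 with a bond order of 1.29 and N2-C6 with a bond order of 1.68. The motion along the imaginary mode can be divided between the two bonds at C1: of the stretching of the two forming and breaking bonds in the imaginary mode, C1-N7 makes up 76%. For the whole event, on average the two forming and breaking bonds stand at 35% of their change in bond order at the transition state. Regarding the place of the saddle point along the path: the blind forecast that the transition state would be central does not hold: the transition state is early.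

What remains is the height of the climb. For the energies, the level is M06-2X/def2-TZVP//B3LYP-D3(BJ)/def2-SVP in the gas phase and the energies are given in electronic energy, unless something else is named; a barrier is counted from the minimum at the reactant end of the path. The step ends with a reaction energy of -36.8 kcal/mol in electronic energy between the minima at the two ends of the path at M06-2X/def2-TZVP//B3LYP-D3(BJ)/def2-SVP in the gas phase. To get there the molecule has to pass a 47.8 kcal/mol barrier in electronic energy above the minimum at the reactant end of the path at M06-2X/def2-TZVP//B3LYP-D3(BJ)/def2-SVP in the gas phase. As to that height, the blind forecast of 28.0 kcal/mol for the barrier in electronic energy above the minimum at the reactant end of the path at M06-2X/def2-TZVP//B3LYP-D3(BJ)/def2-SVP in the gas phase came out 19.8 kcal/mol too low.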